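Start with the groups on the reacting atoms, in the step as drawn: `Cl[Si:2]Cl.COc1cccc([SiH3:7])c1>>COc1cccc([SiH2:7][SiH:2](Cl)Cl)c1`. Si2 carries just two chlorine atoms. Si7 carries H7, two further hydrogens and a benzene ring, and on that ring a methoxy group stands meta to the silicon. As drawn, from left to right, this step is an insertion of a silylene into the Si-H bond of a hydrosilane. Partner A is `Cl[Si:2]Cl`, which bears Si2, and partner B is `COc1cccc([SiH3:7])c1`, which bears H7 and Si7.

Comparing the two sides of the drawing gives the bond changes. Si2-Si7 forms, Si2-H7 forms, and Si7-H7 breaks. In the product Si2 holds its two chlorine atoms, the former H7 and Si7, while Si7 has its ring and two hydrogens. The ring, the methoxy group and the chlorine atoms remain bonded as drawn. That leaves several questions open. How do these three changes share one saddle point? Which partner gives up electrons? What does each partner pay in distortion, and how high is the barrier?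

Begin with the distances among Si2, Si7 and H7. The optimised structure has Si2-Si7 at 2.45 Å and Si2-H7 at 1.70 Å and Si7-H7 at 1.74 Å at the transition state. For comparison, the path also holds Si7-H7 measuring 1.49 Å at the reactant end of the path. Next come Si2-Si7 measuring 2.34 Å at the product end of the path and Si2-H7 measuring 1.49 Å. To which silicon is H7 closer at the saddle point? Si7-H7 at the transition state, 1.74 Å, is longer than Si2-H7, 1.70 Å.

For the next question, by bond order is meant the Wiberg bond order in the IAO basis, by charge the IAO charge, at B3LYP-D3(BJ)/def2-SVP. How far has each bond come at the saddle point? Si2-Si7 stands at 64% of its change in bond order at the transition state, and Si7-H7 stands at 66% of its change in bond order. Si7-H7 and Si2-Si7 are about equally far along at the transition state. Taking all three changes into account, where does the saddle point lie between the two ends of the path? On average the three forming and breaking bonds stand at 65% of their change in bond order at the transition state, and the saddle point is late.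

Which partner gives electrons, and which takes them up? Start with the frontier orbitals of the two partners. The gap from the HOMO of partner B to the LUMO of partner A at B3LYP-D3(BJ)/def2-SVP, 3.3 eV, is smaller than the gap from the HOMO of partner A to the LUMO of partner B at B3LYP-D3(BJ)/def2-SVP, 6.7 eV. The charges carried by the two partners then give the direction of the flow. Partner B has given up 0.15 e of charge at the transition state, and partner A has taken up 0.15 e of charge at the transition state.

Now the energy. What follows is free energy (low modes after Grimme, 1 atm) at ωB97M-V/def2-TZVP on geometries from B3LYP-D3(BJ)/def2-SVP in the gas phase, with each barrier counted from the complex of the two partners, wherever nothing else is named. How high is the barrier? The calculation gives a 24.6 kcal/mol barrier above the complex of the two partners, in free energy (low modes after Grimme, 1 atm) at ωB97M-V/def2-TZVP//B3LYP-D3(BJ)/def2-SVP in the gas phase.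

What does it cost, in electronic energy, to bend each partner into its shape at the saddle point, and what comes back from their interaction? The 0.5 kcal/mol of electronic energy to distort partner A, the 26.8 kcal/mol of electronic energy to distort partner B and the electronic interaction energy of -13.3 kcal/mol between them add up to the barrier of 14.0 kcal/mol in electronic energy above the separated molecules at B3LYP-D3(BJ)/def2-SVP in the gas phase.

Where does the step end, once the product has formed? The path ends with a reaction energy of -22.6 kcal/mol between the minima at the two ends of the path, in free energy (low modes after Grimme, 1 atm) at ωB97M-V/def2-TZVP//B3LYP-D3(BJ)/def2-SVP in the gas phase.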